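In `CS[Si:3]C.C[SiH3:5]>>CS[Si@H:3](C)[SiH2:5]C` I count three bonds to account for: Si3-Si5 forms, Si3-H5 forms and Si5-H5 breaks. The step drawn here, read from left to right, is an insertion of a silylene into the Si-H bond of a hydrosilane. Now the atoms. Si3 carries two groups: a methyl group and a sulfur with its own methyl group. Si5 carries a methyl group and three hydrogens, and H5 is one of those three. H5 passes from Si5 to Si3. In the product Si3 has four neighbours: the sulfur, the methyl carbon, Si5 and the former H5. Si5 keeps its methyl group and two hydrogens. The two reactants end up as one molecule.

Next I fix the structures. The saddle point and the minima on both sides were optimised at B3LYP-D3(BJ)/def2-SVP. That is the geometry's own level. Every other level here is a single point on those geometries. I have three such levels to go through.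

What is open? How high is the barrier at the geometry's own level? What is the reaction energy there? What does each other level give for this one saddle point? I take these one at a time.

Barriers are counted from the separated molecules; unless something else is named they are given in electronic energy, in the gas phase, at B3LYP-D3(BJ)/def2-SVP. This step has a 7.7 kcal/mol barrier in electronic energy above the separated molecules at B3LYP-D3(BJ)/def2-SVP in the gas phase. Between its two sides the calculation finds a reaction energy of -38.2 kcal/mol in electronic energy between the separate, relaxed molecules of the two sides at B3LYP-D3(BJ)/def2-SVP in the gas phase.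

I keep the geometries and change the basis set. What comes out at B3LYP-D3(BJ)/6-31G(d)? On the same geometries the step has a 9.0 kcal/mol barrier in electronic energy above the separated molecules at B3LYP-D3(BJ)/6-31G(d)//B3LYP-D3(BJ)/def2-SVP in the gas phase. For the two sides there is a reaction energy of -38.2 kcal/mol in electronic energy between the separate, relaxed molecules of the two sides at B3LYP-D3(BJ)/6-31G(d)//B3LYP-D3(BJ)/def2-SVP in the gas phase. In electronic energy in the gas phase, the change from B3LYP-D3(BJ)/def2-SVP to B3LYP-D3(BJ)/6-31G(d)//B3LYP-D3(BJ)/def2-SVP raises the barrier, counted from the separated molecules, by 1.3 kcal/mol.

Now another basis set. The step has a 7.2 kcal/mol barrier in electronic energy above the separated molecules at B3LYP-D3(BJ)/def2-TZVP//B3LYP-D3(BJ)/def2-SVP in the gas phase. Its two sides are separated by a reaction energy of -37.6 kcal/mol in electronic energy between the separate, relaxed molecules of the two sides at B3LYP-D3(BJ)/def2-TZVP//B3LYP-D3(BJ)/def2-SVP in the gas phase. In electronic energy in the gas phase, the change from B3LYP-D3(BJ)/def2-SVP to B3LYP-D3(BJ)/def2-TZVP//B3LYP-D3(BJ)/def2-SVP moves the barrier, counted from the separated molecules, by 0.5 kcal/mol, which counts as about the same.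

One level remains, and it changes functional and basis set in one move. Here the calculation has a 7.5 kcal/mol barrier in electronic energy above the separated molecules at ωB97X-D/6-311+G(d,p)//B3LYP-D3(BJ)/def2-SVP in the gas phase. The two sides come with a reaction energy of -40.3 kcal/mol in electronic energy between the separate, relaxed molecules of the two sides at ωB97X-D/6-311+G(d,p)//B3LYP-D3(BJ)/def2-SVP in the gas phase. In electronic energy in the gas phase, the change from B3LYP-D3(BJ)/def2-SVP to ωB97X-D/6-311+G(d,p)//B3LYP-D3(BJ)/def2-SVP moves the barrier, counted from the separated molecules, by 0.2 kcal/mol, which counts as about the same.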